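`N#C[C-:5]([N+:7](c1ccccc1)=[CH2:4])[C:3](C1OCCO1)=[O:1]`

Start with what sits around the atoms that react. C5 carries the formal negative charge and holds the cyano group. C5 is bonded to N7, which carries the formal positive charge and the phenyl group, and N7 is double-bonded to the methylene end C4. C5 is also bonded to the carbonyl carbon C3, and C3 holds O1 and a dioxolane ring. The step as drawn is `N#C[C-:5]([N+:7](c1ccccc1)=[CH2:4])[C:3](C1OCCO1)=[O:1]>>N#C[C:5]1=[C:3](C2OCCO2)[O:1][CH2:4][N:7]1c1ccccc1`. The step drawn here, read from left to right, is a ring closure of an acyl azomethine ylide to a 4-oxazoline.

C4-O1 forms, and that closes a five-membered ring of O1, C3, C5, N7 and C4. C3-O1 drops to a single bond, N7-C4 drops to a single bond, and C5-C3 rises to a double bond. Both formal charges are gone in the product.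

A synthetic chemist wants one number for this closure, but a barrier in a paper is always a barrier at some level. The saddle point and the minima on both sides were optimised at B3LYP-D3(BJ)/def2-SVP in the gas phase, and every other level here is a single point on those structures. How high is the barrier at the level of the optimisation? What does each of the other levels give? And where does the product lie against the reactant at each of them?

Energies are given in electronic energy at B3LYP-D3(BJ)/def2-SVP in the gas phase and a barrier is counted from the reactant at its lowest located minimum, unless something else is named. The ring closure faces a barrier that comes to 6.6 kcal/mol above the reactant at its lowest located minimum, in electronic energy at B3LYP-D3(BJ)/def2-SVP in the gas phase. The first single point carries a barrier that comes to 7.5 kcal/mol above the reactant at its lowest located minimum, in electronic energy at B3LYP/def2-SVP//B3LYP-D3(BJ)/def2-SVP in the gas phase. A switch of basis set yields a barrier that comes to 6.9 kcal/mol above the reactant at its lowest located minimum, in electronic energy at B3LYP-D3(BJ)/def2-TZVP//B3LYP-D3(BJ)/def2-SVP in the gas phase. Another functional, on the basis set of the optimisation, gives the closure a barrier that comes to 5.8 kcal/mol above the reactant at its lowest located minimum, in electronic energy at ωB97X-D/def2-SVP//B3LYP-D3(BJ)/def2-SVP in the gas phase. Its partner on the other basis set has a barrier that comes to 6.0 kcal/mol above the reactant at its lowest located minimum, in electronic energy at ωB97X-D/def2-TZVP//B3LYP-D3(BJ)/def2-SVP in the gas phase. The final level in the line comes with a barrier that comes to 5.2 kcal/mol above the reactant at its lowest located minimum, in electronic energy at ωB97M-V/def2-TZVP//B3LYP-D3(BJ)/def2-SVP in the gas phase.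

Now the other end of the step, the ring against the open form. The level of the optimisation gives the closure a -6.8 kcal/mol reaction energy between the reactant and the product, each at its lowest located minimum, in electronic energy at B3LYP-D3(BJ)/def2-SVP in the gas phase. The first single point carries a -7.7 kcal/mol reaction energy between the reactant and the product, each at its lowest located minimum, in electronic energy at B3LYP/def2-SVP//B3LYP-D3(BJ)/def2-SVP in the gas phase. The switch of basis set yields a -5.6 kcal/mol reaction energy between the reactant and the product, each at its lowest located minimum, in electronic energy at B3LYP-D3(BJ)/def2-TZVP//B3LYP-D3(BJ)/def2-SVP in the gas phase. The second functional has a -11.8 kcal/mol reaction energy between the reactant and the product, each at its lowest located minimum, in electronic energy at ωB97X-D/def2-SVP//B3LYP-D3(BJ)/def2-SVP in the gas phase. Its partner shows a -11.1 kcal/mol reaction energy between the reactant and the product, each at its lowest located minimum, in electronic energy at ωB97X-D/def2-TZVP//B3LYP-D3(BJ)/def2-SVP in the gas phase. The final level comes with a -11.7 kcal/mol reaction energy between the reactant and the product, each at its lowest located minimum, in electronic energy at ωB97M-V/def2-TZVP//B3LYP-D3(BJ)/def2-SVP in the gas phase.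

Back to the barrier, with each level held against the one that produced the structures, in the order used above. For the first single point, set against B3LYP-D3(BJ)/def2-SVP, B3LYP/def2-SVP//B3LYP-D3(BJ)/def2-SVP moves the barrier, counted from the reactant at its lowest located minimum, by 0.9 kcal/mol: the two values count as about the same; both barriers are in electronic energy in the gas phase. With the switch of basis set, set against B3LYP-D3(BJ)/def2-SVP, B3LYP-D3(BJ)/def2-TZVP//B3LYP-D3(BJ)/def2-SVP moves the barrier, counted from the reactant at its lowest located minimum, by 0.3 kcal/mol: the two values count as about the same; both barriers are in electronic energy in the gas phase. For the second functional, set against B3LYP-D3(BJ)/def2-SVP, ωB97X-D/def2-SVP//B3LYP-D3(BJ)/def2-SVP moves the barrier, counted from the reactant at its lowest located minimum, by 0.8 kcal/mol: the two values count as about the same; both barriers are in electronic energy in the gas phase. For its partner, set against B3LYP-D3(BJ)/def2-SVP, ωB97X-D/def2-TZVP//B3LYP-D3(BJ)/def2-SVP moves the barrier, counted from the reactant at its lowest located minimum, by 0.6 kcal/mol: the two values count as about the same; both barriers are in electronic energy in the gas phase. Finally, set against B3LYP-D3(BJ)/def2-SVP, ωB97M-V/def2-TZVP//B3LYP-D3(BJ)/def2-SVP lowers the barrier, counted from the reactant at its lowest located minimum, by 1.4 kcal/mol; both barriers are in electronic energy in the gas phase.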